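In `CC(=O)N(C)[C@@H:8]1[CH2:6][C@H:9]2[CH:7]=[CH:3][C@@H:5]1[CH:4]=[CH:11]2>>CC(=O)N(C)[CH:8]=[CH2:6].[cH:9]1[cH:7][cH:3][cH:5][cH:4][cH:11]1`, two bonds have to be broken, C9-C6 and C5-C8, and no new bond has to be made between atoms that start out unconnected. The step drawn here, read from left to right, is a retro-Diels-Alder loss of an alkene from a bicyclooctadiene to an arene. The reactant `CC(=O)N(C)[C@@H:8]1[CH2:6][C@H:9]2[CH:7]=[CH:3][C@@H:5]1[CH:4]=[CH:11]2` holds three six-membered rings, and all three share the bridgehead carbons C9 and C5. Three bridges span these two atoms. One runs through C7 and C3, which are joined by a double bond. Another runs through C11 and C4, also joined by a double bond. The remaining bridge runs through C6 and C8, which are joined by a single bond. C9 is bonded to C7, C11 and C6, and C5 is bonded to C3, C4 and C8. Each bridgehead carries one hydrogen. The saturated bridge is the one place in the bicyclic frame that bears a substituent. C6 is a methylene carbon attached to C9. C8 carries one hydrogen and the amide nitrogen, and it is attached to C5. That nitrogen also bears a methyl group and an acetyl group, so the carbonyl carbon stands one atom away from C8. The four alkene carbons C7, C3, C11 and C4 carry one hydrogen each and no other group. The two breaking bonds therefore differ as drawn: C9-C6 ends at the methylene carbon, and C5-C8 ends at the carbon bearing the nitrogen. Cutting both bonds frees the saturated bridge from the frame. C8-C6 rises to a double bond, which gives the alkene `[CH2:6]=[CH:8]N(C)C(C)=O`, with C6 as its methylene end and the nitrogen still on C8 with its methyl and acetyl groups. The six carbons C9, C7, C3, C5, C4 and C11 already form a ring in the reactant, and that ring becomes benzene `[cH:9]1[cH:7][cH:3][cH:5][cH:4][cH:11]1`. C9-C7, C9-C11, C3-C5 and C5-C4, drawn as single bonds in the reactant, gain double-bond character. C7-C3 and C4-C11, drawn as double bonds in the reactant, give up part of theirs and become ring bonds of benzene. C8, C9 and C5 are drawn as stereocentres in the reactant, and neither product has any.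
Energies are electronic, at B3LYP-D3(BJ)/def2-SVP in the gas phase, counted from the minimum at the reactant end of the path; how far a bond has come means the share made of its change in Wiberg bond order between the path's two ends. 25.6 kcal/mol up to the saddle point, -17.0 kcal/mol from end to end of the path. The saddle point has C9-C6 at 1.97 Å (bond order 0.56) and C5-C8 at 2.20 Å (bond order 0.41). There the two breaking bonds have come 48% of their way on the mean; in its class, 43 steps computed alike, the median is 50% and eight of ten lie between 49% and 50%: this step lies at the lower edge of that span. Up to a reaction energy of -10.3 kcal/mol, their median, these steps make up the more downhill half, with saddle points at a median of 49%; the other half at 50%: in this class the two halves do not part clearly; this step is of the more downhill half. Its class beside two others computed alike, in the order of their median reaction energies; each gives that median and the median of how far the bonds have come at the saddle points: 222 steps of the kind a diimide reduction of an alkene: -71.4 kcal/mol, 21%; this step's own class, 43 steps: -10.3 kcal/mol, 50%; 382 steps of the kind an azide-tetrazole ring closure: +0.9 kcal/mol, 36%. On the same geometries the more reliable ωB97M-V/def2-TZVP gives this step a barrier of 32.9 kcal/mol and a reaction energy of -10.7 kcal/mol. At ωB97M-V/def2-TZVP the median reaction energy for this step's class would be about -5 kcal/mol in place of -10.3 kcal/mol. At ωB97M-V/def2-TZVP the median reaction energy for the azide-tetrazole ring closure would be about -5 kcal/mol in place of +0.9 kcal/mol, so over half of the steps counted for it are downhill, not uphill.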